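A: Start from the drawing, `C[O:7][CH:5]1C[CH2:2]1`. C5 is a ring carbon that carries the methoxy oxygen O7 and the hydrogen H5. C2 is a methylene carbon of the same three-membered ring, bonded directly to C5.

B: And the product?

A: It is `C[O+:7]=[C-:5]C[CH3:2]`, an open chain. C5-C2 breaks, C5-H5 breaks, and C2-H5 forms. C5 keeps two neighbours, and O7-C5 rises to a double bond as drawn, with formal charges on both atoms. The reacting atoms C5, C2 and H5 make a ring of three at the saddle point.

B: What would one expect from the structures alone?

A: The forecaster reasoned that the reverse reaction would be an easy insertion of a high-lying carbon centre into a carbon-hydrogen bond. It reasoned that the forward step should therefore cost a great deal of energy, with the barrier expected a little above the product. The forecaster inferred that the transition state would look like the product.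

B: And the sequence of events?

A: The forecaster judged that the ring bond would be the weakest link. It expected that bond to open ahead of the hydrogen shift, so that the path would run in two phases through one saddle point.

B: Before any values, the conventions.

A: For the energies, unless something else is named, an energy here is an electronic energy at B3LYP-D3(BJ)/def2-SVP in the gas phase, and a barrier is counted from the minimum at the reactant end of the path. For the bonds, by bond order is meant the Wiberg bond order in the IAO basis.

B: Then walk the path. Where do the three atoms stand on the way up?

A: Look at H5 between its two carbons: at 23% of the stretch of the path in which the bonds change the energy at B3LYP-D3(BJ)/def2-SVP is 50.8 kcal/mol, with C2-H5 at 1.69 Å (bond order 0.11), C5-H5 at 1.15 Å (0.82), C5-C2 at 1.91 Å (0.74).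

B: Where is the summit?

A: At this level the transition state lies at 39% of the stretch of the path in which the bonds change. On its character: the blind forecast that the transition state would be late does not hold: this is a central transition state.

B: How high is it?

A: The calculation gives a barrier of 58.3 kcal/mol in electronic energy above the minimum at the reactant end of the path at B3LYP-D3(BJ)/def2-SVP in the gas phase, and beside it a barrier of 58.4 kcal/mol in electronic energy above the minimum at the reactant end of the path at ωB97M-V/def2-TZVP//B3LYP-D3(BJ)/def2-SVP in the gas phase. On the height: the blind forecast of 60.0 kcal/mol for the barrier in electronic energy above the minimum at the reactant end of the path at B3LYP-D3(BJ)/def2-SVP in the gas phase came out 1.7 kcal/mol too high, which counts as a hit.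

B: Do the ring bond and the hydrogen shift separate along the way?

A: For the ring bond, C5-C2 reaches half of its change at 42% of the stretch of the path in which the bonds change, and for the old bond to hydrogen, C5-H5 reaches half of its change at 42% of that stretch. On the sequence: the blind forecast that C5-C2 would change before C5-H5 along the path stays open: the calculation does not settle it.

B: And the number of phases?

A: On the form of the path: the forecast that the path would run in two stages does not hold: the path has a single stage.

B: What remains to look at on the product side?

A: The distance of H5 from C5 and the gap between the two carbons near the end of the stretch: at 96% of the stretch of the path in which the bonds change the energy at B3LYP-D3(BJ)/def2-SVP is 39.0 kcal/mol, with C2-H5 at 1.11 Å (bond order 0.92), C5-H5 at 2.11 Å (0.04), C5-C2 at 2.22 Å (0.11). At this level the summit stands further above the product side than the forecaster expected.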